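Two bonds have to be made and one has to be broken in `[CH2:5]=[CH2:3].[H]/N=[C:7](\C(=O)O)[NH2:2]>>[H]/N=[C:7](\C(=O)O)[CH2:3][CH2:5][NH2:2]`: C3-C7 and C5-N2 form, and C7-N2 breaks. C3-C5 drops to a single bond.

What do the drawn structures say about the atoms involved? On the left, C3 and C5 are the two carbons of ethene, joined by a double bond. Beside them stands a molecule whose carbon C7 bears three groups: an imine nitrogen with its hydrogen, a carboxylic acid group and the amino nitrogen N2. On the right, the atoms run in a chain from C7 through C3 and C5 to N2. C7 has swapped N2 for C3 as a neighbour, and N2 has swapped C7 for C5. No hydrogen changes place: N2 carries two on both sides, and C3 and C5 each carry two. The imine nitrogen and the acid group stay on C7.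

What shape do the reacting atoms take at the transition state? C3, C5, N2 and C7 form a ring of four atoms there, with C3-C7, C5-N2, C7-N2 and C3-C5 as its sides.

Where on the path does this transition state lie? From here on, energies are given in electronic energy at B3LYP-D3(BJ)/def2-SVP in the gas phase, unless something else is named, and a barrier is counted from the complex of the two partners. Likewise, the charges are IAO charges and the bond orders are of Wiberg's kind, in the IAO basis. Going from the reactant end, look at the ring itself: the distances C3-C7, C5-N2 and C7-N2, each with its bond order. At 26% of the stretch of the path in which the bonds change the electronic energy at B3LYP-D3(BJ)/def2-SVP in the gas phase is 53.5 kcal/mol above the complex of the two partners, with C3-C7 at 2.36 Å (bond order 0.17), C5-N2 at 1.71 Å (0.65), C7-N2 at 1.48 Å (0.91). In the calculation, the transition state lies at 27% of the stretch of the path in which the bonds change. Judged by how far the bond changes have come, the transition state is early.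

How high does the saddle point stand? The climb to it comes out as a 53.6 kcal/mol barrier in electronic energy above the complex of the two partners at B3LYP-D3(BJ)/def2-SVP in the gas phase. Beside it stands a 56.3 kcal/mol barrier in electronic energy above the complex of the two partners at ωB97M-V/def2-TZVP//B3LYP-D3(BJ)/def2-SVP in the gas phase.

How does C5-N2 stand at the transition state against the other two bonds? C5-N2 is further along than C3-C7 at the transition state, and C5-N2 is further along than C7-N2 at the transition state.

Do the three bonds change together or one after the other? Along the path the bonds change in one stage. As for the sequence, along the path C3-C7 lags behind C5-N2, and along the path C3-C7 changes before C7-N2. Counted bond by bond, C5-N2 is half changed at 22% of the stretch of the path in which the bonds change, C3-C7 is half changed at 51% of that stretch, and C7-N2 is half changed at 70% of that stretch.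

What do the sides of the ring look like at the close of the stretch? The place to look now is the gap between C7 and N2, next to the two new bonds. At 100% of the stretch of the path in which the bonds change the electronic energy at B3LYP-D3(BJ)/def2-SVP in the gas phase is 12.9 kcal/mol above the complex of the two partners, with C3-C7 at 1.53 Å (bond order 0.96), C5-N2 at 1.46 Å (1.01), C7-N2 at 2.16 Å (0.13).

The point at 100% of that stretch is not the path's end: its energy stands 21.9 kcal/mol above the minimum at the product end of the path. The step as a whole has a -9.0 kcal/mol reaction energy in electronic energy between the minima at the two ends of the path at B3LYP-D3(BJ)/def2-SVP in the gas phase.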